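Start with what sits on the reacting carbons. In the diene `C/[CH:5]=[CH:7]/[CH:6]=[CH:1]/OC` the four-carbon chain runs C1, C6, C7, C5; C1 carries a methoxy group and C5 carries a methyl group. In the other partner `O=C/[CH:9]=[CH:8]/Cl` the double bond is C9-C8, with the aldehyde group on C9 and the chlorine on C8. The product `CO[C@H:1]1[CH:6]=[CH:7][C@@H:5](C)[C@@H:9](C=O)[C@@H:8]1Cl` is a cyclohexene, so two new bonds are needed. C5-C9 forms, joining the methyl-bearing carbon to the aldehyde-bearing carbon. C1-C8 forms, joining the methoxy-bearing carbon to the chlorine-bearing carbon. C7-C6 rises to a double bond, while each of C5-C7, C6-C1 and C9-C8 drops to a single bond. At the saddle point the reacting atoms form a ring of six atoms, the diene is s-cis and the approach is endo.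

How high is the climb to that saddle point? And from where is it counted, and does the number depend on the method applied to the same geometries? A convention is needed before any value: energies are given in electronic energy at ωB97M-V/def2-TZVP//B3LYP-D3(BJ)/def2-SVP in the gas phase, unless something else is named, and a barrier is counted from the separated molecules.

On that footing the calculation finds a barrier in electronic energy above the separated molecules at ωB97M-V/def2-TZVP//B3LYP-D3(BJ)/def2-SVP in the gas phase that comes to 18.0 kcal/mol.

There is a second starting point for the count. What does the climb look like from there? Taking the complex of the two partners as the starting point, the same saddle point shows a barrier in electronic energy above the complex of the two partners at ωB97M-V/def2-TZVP//B3LYP-D3(BJ)/def2-SVP in the gas phase that comes to 20.5 kcal/mol. The distance between the two starting points is also available at the level of the geometries: counted from the complex of the two partners the barrier in electronic energy at B3LYP-D3(BJ)/def2-SVP in the gas phase is 5.7 kcal/mol higher than counted from the separated molecules. One caution: in a basis of this size each partner borrows the other's basis functions once the two are close, which lowers the complex and the transition state by a few kcal/mol against the separated molecules (basis-set superposition).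

Now the method. What do other levels make of the very same structures? Side by side, keeping the structures of the saddle point and of the minima on both sides as B3LYP-D3(BJ)/def2-SVP gave them, the barrier in electronic energy above the separated molecules in the gas phase is 11.5 kcal/mol at B3LYP-D3(BJ)/def2-SVP, 13.2 kcal/mol at M06-2X/6-31G(d), 15.6 kcal/mol at ωB97X-D/def2-SVP, 20.7 kcal/mol at ωB97X-D/def2-TZVP and 18.0 kcal/mol at ωB97M-V/def2-TZVP.

The shifts against the geometry's own level can be taken one at a time. To begin, going from B3LYP-D3(BJ)/def2-SVP to M06-2X/6-31G(d)//B3LYP-D3(BJ)/def2-SVP, in electronic energy in the gas phase, raises the barrier, counted from the separated molecules, by 1.6 kcal/mol. Next, going from B3LYP-D3(BJ)/def2-SVP to ωB97X-D/def2-SVP//B3LYP-D3(BJ)/def2-SVP, in electronic energy in the gas phase, raises the barrier, counted from the separated molecules, by 4.1 kcal/mol. Finally, going from B3LYP-D3(BJ)/def2-SVP to ωB97X-D/def2-TZVP//B3LYP-D3(BJ)/def2-SVP, in electronic energy in the gas phase, raises the barrier, counted from the separated molecules, by 9.1 kcal/mol.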